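A: The bonds to account for stand in `CO[C@H:7]1[CH:4]=[C:3](C2CC2)[C:8]1=O>>CO/[CH:7]=[CH:4]\[C:3](C1CC1)=[C:8]=O`. C8-C7 breaks, and it is the one bond lost outright. No bond forms between atoms that were unbonded.

B: And the other changes?

A: C8-C3 rises to a double bond, C4-C7 rises to a double bond, and C3-C4 drops to a single bond.

B: Read me the ring. Which atoms make it up?

A: Four carbons: C7 is joined to C4, C4 to C3, C3 to C8, and C8 to C7. The reactant has its ring double bond between C3 and C4, and C8 is a carbonyl carbon.

B: Where do the substituents stand?

A: C7 bears the methoxy group and one hydrogen, and it is the one stereocentre drawn. C4 bears one hydrogen. C3 bears the cyclopropyl group.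

B: Does the cyclopropyl group take part?

A: Its three-membered ring is drawn intact on both sides, and none of its bonds stands among those that change.

B: What does the product look like?

A: An open chain that runs C8, C3, C4, C7, with double, single and double bonds along it. C8 carries double bonds to its oxygen and to C3, so it is the central carbon of a ketene. C3 still bears the cyclopropyl group. C7 still bears the methoxy group, but it is now an alkene carbon and no stereocentre.

B: How is the new alkene drawn?

A: The methoxy group and C3 stand cis across C4-C7.

B: How high is the barrier to this ring opening?

A: Energies are electronic, at B3LYP-D3(BJ)/def2-SVP; the barrier is counted from the minimum at the reactant end of the path; each number in a solvent rests on single points at the gas-phase geometries and is set against the gas phase; 0.5 kcal/mol or less counts as about the same.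

A: The calculation finds a barrier of 32.6 kcal/mol in the gas phase.

B: Acetonitrile raises the barrier by 0.9 kcal/mol in the conductor-like model and raises it by 1.5 kcal/mol in SMD.

A: Toluene raises the barrier by 0.5 kcal/mol in the conductor-like model and raises it by 1.3 kcal/mol in SMD: the first counts as about the same as in the gas phase.

B: Acetonitrile and toluene leave the barrier 0.4 kcal/mol apart, which counts as about the same, both in the conductor-like model.

A: By charge is meant the IAO charge.

B: The labelled atoms are, as drawn, the four ring carbons C7, C4, C3 and C8, where C8-C7 breaks, C8-C3 and C4-C7 rise to double bonds, and C3-C4 drops to a single bond.

A: At the transition state the labelled atoms bear about as much charge, signs aside, as at the reactant end of the path: within 0.10 e.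

B: In every 100 of the 8,461 steps computed alike whose labelled atoms bear about as much charge, signs aside, at the transition state, within 0.10 e, acetonitrile in the conductor-like model lowers the barrier in 54, raises it in 13 and leaves it about the same in 33: this step belongs to the 13 with the higher barrier; in SMD acetonitrile raises this step's barrier.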